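What can be read off the drawings before any number is asked for? In `C[C:7](C)=[CH:8]O` the carbon C7 bears two methyl groups, and its neighbour C8 bears a hydroxyl group and a hydrogen. In `N[CH:5]=[O:2]` the carbon C5 carries an amino group and a hydrogen, and it is doubly bonded to O2. The product `C[C:7]1(C)[C@@H:5](N)[O:2][C@@H:8]1O` is a ring of four atoms, three carbons and one oxygen. To get there, C7-C5 forms and C8-O2 forms. C7-C8 drops to a single bond, and C5-O2 drops to a single bond as well.

What would one make of this from the structures alone? The forecaster reasoned that a thermal closure of this kind could not run symmetrically. It reasoned that the lone pair of the hydroxyl oxygen pushes electron density onto C7, with the methyl groups expected to help. The forecaster judged C5 to be the electrophilic end, though a weak one because the amino group was thought to feed density into the carbonyl group. It therefore expected C7-C5 to change before C8-O2, and it expected the path to run in two stages through one transition state. The barrier should be high in the forecaster's view, since a poor electrophile, a small ring and charge separation with no solvent would all cost energy. The transition state should lie centrally along the path, the forecaster thought.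

Before any of this can be tested, two conventions have to be known. For the energies, what follows is electronic energy at B3LYP-D3(BJ)/def2-SVP in the gas phase wherever nothing else is named, with each barrier counted from the complex of the two partners. For the bonds, bond orders are Wiberg bond orders in the IAO basis and charges are IAO charges.

Where do the atoms of the ring stand in the middle of the stretch? In the calculation, at 52% of the stretch of the path in which the bonds change the electronic energy at B3LYP-D3(BJ)/def2-SVP in the gas phase is 58.3 kcal/mol above the complex of the two partners, with C7-C5 at 1.84 Å (bond order 0.64), C8-O2 at 1.99 Å (0.44). Where on that stretch is the top? The answer is that the transition state comes at 43% of the stretch of the path in which the bonds change. On its position, the blind forecast that the transition state would be central holds: judged by how far the bond changes have come, the transition state is central.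

How do the two new bonds stand relative to each other at the top? Here at the transition state, C8-O2 is less advanced than C7-C5. Along the stretch, C7-C5 reaches half of its change at 41% of the stretch of the path in which the bonds change, and C8-O2 reaches half of its change at 54% of that stretch. As to the sequence, the blind forecast that C7-C5 would change before C8-O2 along the path has the numbers leaning in its favour: they put C7-C5 ahead, though not by enough on every measure for a firm call. The forecast that the path would run in two stages does not hold: the path has a single stage.

What does the ring look like at the product end of the stretch? There, at 98% of the stretch of the path in which the bonds change the electronic energy at B3LYP-D3(BJ)/def2-SVP in the gas phase is 24.9 kcal/mol above the complex of the two partners, with C7-C5 at 1.58 Å (bond order 0.91), C8-O2 at 1.58 Å (0.85).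

How high is the top itself? The optimised saddle point has a 60.4 kcal/mol barrier in electronic energy above the complex of the two partners at B3LYP-D3(BJ)/def2-SVP in the gas phase. Single-point energies on the same geometries give a 58.2 kcal/mol barrier in electronic energy above the complex of the two partners at ωB97M-V/def2-TZVP//B3LYP-D3(BJ)/def2-SVP in the gas phase. For the height, the blind forecast of 38.0 kcal/mol for the barrier in electronic energy above the complex of the two partners at B3LYP-D3(BJ)/def2-SVP in the gas phase was 22.4 kcal/mol too low.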